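In `CC/[CH:6]=[CH:5]\[CH2:3][O:9][CH:8]=[CH2:4]` the oxygen O9 links two unsaturated fragments. On one side it carries a vinyl group, made of C8 and the terminal methylene C4. On the other side it is bonded to the methylene C3, which sits next to the double bond between C5 and C6; C6 bears an ethyl group, and this double bond is drawn with the cis arrangement of its two carbon substituents. The product `CC[C@H:6]([CH2:4][CH:8]=[O:9])[CH:5]=[CH2:3]` is an aldehyde with a terminal vinyl group, and C6 has become a stereocentre that holds the ethyl group, the vinyl group and the methylene C4.

Reading the two drawings against each other gives the bond changes. C4-C6 forms and O9-C3 breaks. C8-O9 rises to a double bond, as does C3-C5. C4-C8 drops to a single bond, and so does C5-C6. The six atoms C3, C5, C6, C4, C8 and O9 carry all of these changes, and at the saddle point located in the calculation the reacting atoms form a ring of six atoms in a boat shape. The saddle point and the minima on both sides were optimised at B3LYP-D3(BJ)/def2-SVP in the gas phase; every other level treated below is a single point on those geometries.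

Two questions are open. How high is the barrier of this step at the level of the geometries, and what do the other two levels give for it? How exothermic is the step at each of them?

A convention comes before any number: energies are given in electronic energy at B3LYP-D3(BJ)/def2-SVP in the gas phase, unless something else is named, and a barrier is counted from the reactant at its lowest located minimum. For the barrier, with the saddle point and the minima on both sides kept as optimised at B3LYP-D3(BJ)/def2-SVP, the barrier in electronic energy above the reactant at its lowest located minimum in the gas phase comes to 32.3 kcal/mol at B3LYP-D3(BJ)/def2-SVP, 36.1 kcal/mol at B3LYP/def2-SVP and 38.6 kcal/mol at M06-2X/6-311+G(d,p).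

The reaction energies are taken in the same order of levels. The geometry's own level yields a -16.9 kcal/mol reaction energy in electronic energy between the separate, relaxed molecules of the two sides at B3LYP-D3(BJ)/def2-SVP in the gas phase. The variant lacking the dispersion term returns a -14.8 kcal/mol reaction energy in electronic energy between the separate, relaxed molecules of the two sides at B3LYP/def2-SVP//B3LYP-D3(BJ)/def2-SVP in the gas phase. The third level provides a -16.9 kcal/mol reaction energy in electronic energy between the separate, relaxed molecules of the two sides at M06-2X/6-311+G(d,p)//B3LYP-D3(BJ)/def2-SVP in the gas phase.

What remains is the shift of the barrier against the geometry's own level, for this one saddle point only. Going from B3LYP-D3(BJ)/def2-SVP to B3LYP/def2-SVP//B3LYP-D3(BJ)/def2-SVP, in electronic energy in the gas phase, raises the barrier, counted from the reactant at its lowest located minimum, by 3.8 kcal/mol. Going from B3LYP-D3(BJ)/def2-SVP to M06-2X/6-311+G(d,p)//B3LYP-D3(BJ)/def2-SVP, in electronic energy in the gas phase, raises the barrier, counted from the reactant at its lowest located minimum, by 6.3 kcal/mol.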